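`CCO[C:9]1=[C:10](C(=O)OC)[C:3](=[O:6])[C:2](=[O:8])[N:7]1C`

An ethoxy group sits on C9, a methyl ester group on C10 and a methyl group on N7: these are the groups on and next to the reacting atoms in `CCO[C:9]1=[C:10](C(=O)OC)[C:3](=[O:6])[C:2](=[O:8])[N:7]1C>>CCO/[C:9]([C:10](C(=O)OC)=[C:3]=[O:6])=[N:7]\C.[C-:2]#[O+:8]`.

As drawn, from left to right, this step is a loss of carbon monoxide from a pyrrole-2,3-dione to an imidoylketene.

What does the reactant look like? The reactant `CCO[C:9]1=[C:10](C(=O)OC)[C:3](=[O:6])[C:2](=[O:8])[N:7]1C` is a five-membered ring of one nitrogen and four carbons. Its atoms run N7, C2, C3, C10, C9 and back to N7. C2 is the amide carbonyl carbon, bonded to N7 and double-bonded to O8. C3 is the ketone carbonyl carbon, bonded to C10 and double-bonded to O6. The two carbonyl carbons are directly joined by C2-C3. C10-C9 is the carbon-carbon double bond of the ring, and N7-C9 is a single bond.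

Which bonds are lost? Two bonds of the ring break, N7-C2 and C2-C3, and both belong to C2. That carbon now bears O8 alone and departs as carbon monoxide, `[C-:2]#[O+:8]`. C2-O8 becomes a triple bond, with a formal minus charge on C2 and a formal plus charge on O8.

What is new in the open chain `CCO/[C:9](=[N:7]\C)[C:10](=[C:3]=[O:6])C(=O)OC`? N7-C9 rises to a double bond, and N7 now bears only C9 and its methyl group. C10-C9 drops to a single bond. C3-C10 rises to a double bond, and C3 now bears two double bonds, one to C10 and one to O6, with no third neighbour: this is the ketene unit.

The two barriers told here count from the reactant at its lowest located minimum; in this class one molecule passes through the saddle point; all at B3LYP-D3(BJ)/def2-SVP, geometries and harmonic frequencies too, as an ideal gas at 298.15 K and 1 atm. A Gibbs free energy of activation adds to the electronic barrier the changes in zero-point energy, thermal enthalpy and, times minus the temperature, entropy. This step's barrier: 46.7 kcal/mol in electronic energy, 42.5 kcal/mol in free energy; the correction is -4.2 kcal/mol. The entropy term alone comes to -1.6 kcal/mol: a single molecule keeps its translation and nearly all its rotation on the way to the saddle point. The class is counted over 220 steps: their median correction is -4.9 kcal/mol, and four in five of them fall between -5.5 kcal/mol and -4.2 kcal/mol; the step told here lies at the upper end of that range. An estimate for a further step of the class: its electronic barrier with 4.9 kcal/mol taken off, give or take 0.7 kcal/mol; at least four counted steps in five bear that out. The rule's answer for this step is 41.8 kcal/mol, the calculated barrier 42.5 kcal/mol; they part by 0.7 kcal/mol: inside the margin.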